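I start from the drawing: `C[C@@H:8](c1c(F)c(F)c(F)c(F)c1F)[c:1]1[n:6][o:5][c:7](=O)[o:3]1>>C[C@@H:8](c1c(F)c(F)c(F)c(F)c1F)[N:6]=[C:1]=[O:3].O=[C:7]=[O:5]`. The forecaster thought of the weakest link in the ring, and it named N6-O5.

I check what the drawing holds. The ring has five atoms: C1, N6, O5, C7 and O3. C7 also carries a carbonyl oxygen. C1 carries C8, and C8 carries a methyl group and a pentafluorophenyl group. C8-N6 forms. C8-C1, N6-O5 and C7-O3 break. So C8 moves from C1 to N6, and C7 leaves with O5 as carbon dioxide. C1-O3 and O5-C7 gain double-bond character.

As drawn, from left to right, this step is a loss of carbon dioxide from a dioxazolone to an isocyanate (the Lossen type).

Now I follow the forecaster's reasoning step by step. It reasoned that a stretching N6-O5 would leave N6 electron-deficient. That nitrogen should then pull C8 across from C1. The forecaster expected the shift and the opening of the ring in one motion. It argued that this motion would keep a free nitrene from forming.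

Next comes the migrating carbon. The forecaster judged that the pentafluorophenyl group would make C8 a poorer migrating carbon. The methyl group should partly make up for that. The forecaster reasoned that the loss of carbon dioxide would give a large driving force. It argued that four bonds would still have to change in one step. The forecaster concluded with a single figure for the barrier.

Then the saddle point. The forecaster pictured C8 bridging C1 and N6 unevenly. C8-C1 should be stretched, and C8-N6 should still be long. The forecaster reasoned that bond making and bond breaking would both be partly developed, so the transition state should be central.

That is the whole forecast, and I set it aside. I open the calculation with the energy.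

Energies are given in electronic energy at ωB97M-V/def2-TZVP//B3LYP-D3(BJ)/def2-SVP in the gas phase, unless something else is named, and a barrier is counted from the reactant at its lowest located minimum.

How high is the climb? The calculation gives a 42.6 kcal/mol barrier in electronic energy above the reactant at its lowest located minimum at ωB97M-V/def2-TZVP//B3LYP-D3(BJ)/def2-SVP in the gas phase. The blind forecast of 32.0 kcal/mol for the barrier in electronic energy above the reactant at its lowest located minimum at ωB97M-V/def2-TZVP//B3LYP-D3(BJ)/def2-SVP in the gas phase was 10.6 kcal/mol too low.

Next I compare the two sides of the step. Their balance comes out as a -37.3 kcal/mol reaction energy in electronic energy between the separate, relaxed molecules of the two sides at ωB97M-V/def2-TZVP//B3LYP-D3(BJ)/def2-SVP in the gas phase.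

I turn to the geometry, and I take the new bond now. The optimised structure has a C8-N6 distance of 1.45 Å at the product end of the path and a C8-N6 distance of 2.23 Å at the transition state. The forecast of 2.15 Å for C8-N6 was 0.08 Å too short, which counts as a hit.

The old bond to C1 is my next stop. Here I find a C8-C1 distance of 1.50 Å at the reactant end of the path and a C8-C1 distance of 1.59 Å at the transition state. The forecast of 1.95 Å for C8-C1 was 0.36 Å too long.

Two ring bonds remain. The ring opens from an N6-O5 distance of 1.41 Å at the reactant end of the path and an N6-O5 distance of 1.91 Å at the transition state. Its other side has a C7-O3 distance of 1.39 Å at the reactant end of the path and a C7-O3 distance of 2.18 Å at the transition state.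

Lengths alone will not place the saddle point, so I go to the electrons. Charges are IAO charges and bond orders are Wiberg bond orders in the IAO basis, at B3LYP-D3(BJ)/def2-SVP.

The oxygen atoms come next. I note -0.30 e on O3 at the reactant end of the path and -0.48 e on O3 at the transition state. Its partner in the ring has -0.21 e on O5 at the reactant end of the path and -0.29 e on O5 at the transition state.

I take the bonds at C8 now. The saddle point has C8-N6 with a bond order of 0.12 and C8-C1 with a bond order of 0.78. In the ring I find N6-O5 with a bond order of 0.37 and C7-O3 with a bond order of 0.17. Two further bonds belong here, with C1-O3 with a bond order of 1.52 and O5-C7 with a bond order of 1.68.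

How far has each bond come? C8-N6 has covered 11% of the way to its product bond order, and C8-C1 has covered 21% of the way to its product bond order. N6-O5 has covered 63% of the way to its product bond order, and C7-O3 has covered 82% of the way to its product bond order.

I commit to the shape of the path. Along the path the bonds change in one stage. Along the path C8-N6 lags behind N6-O5. At the transition state, C8-C1 is less advanced than C7-O3.

One overall measure is left, and I note a synchronicity of 0.57 at the transition state. On average the four forming and breaking bonds stand at 44% of their change in bond order at the transition state. The blind forecast that the transition state would be central holds: this is a central transition state.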